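The ring of atoms in which the bonds change is assembled from the two molecules of this reaction: `[CH:4]#[N+:3][NH-:6].COB(OC)[CH:1]=[CH2:8]>>COB(OC)[C@@H:1]1[NH:6][N:3]=[CH:4][CH2:8]1`. The step drawn here, read from left to right, is a 1,3-dipolar cycloaddition of a nitrile imine to an alkene. The nitrile imine, `[CH:4]#[N+:3][NH-:6]`, is a chain of three heavy atoms, with C4 at one end, N3 in the middle and N6 at the other end. C4 carries one hydrogen and is drawn with a triple bond to N3. N3 bears the formal positive charge and is joined by a single bond to N6, which bears the formal negative charge and one hydrogen. Neither end of the chain carries a group beyond its hydrogen. The alkene, `COB(OC)[CH:1]=[CH2:8]`, supplies two carbons, C1 and C8, joined by a double bond. C8 is a methylene end with two hydrogens. C1 carries one hydrogen and the dimethoxyboryl group, so the boron atom, with its two methoxy groups, stands directly on a reacting carbon.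

Two bonds form in this step. C4-C8 joins the carbon end of the chain to the methylene end of the alkene, and N6-C1 joins the nitrogen end of the chain to the carbon that bears boron. At the saddle point the reacting atoms form a ring of five atoms: C4, N3, N6, C1 and C8. The bond C4-N3 drops to a double bond, and C8-C1 drops to a single bond. N3-N6 is drawn as a single bond on both sides of the arrow.

The product, `COB(OC)[C@@H:1]1[NH:6][N:3]=[CH:4][CH2:8]1`, holds a five-membered ring with no formal charges, and the boron group stands outside that ring. In this ring C4 still carries its hydrogen and is doubly bonded to N3, N6 still carries its hydrogen, and C8 is still a methylene group. C1 now has four different neighbours, namely boron, N6, C8 and hydrogen, and it is drawn with one configuration. Every atom of both molecules stays in the product. How far a bond has come means the share that it has made of its change in Wiberg bond order between the path's two ends; energies are electronic, at B3LYP-D3(BJ)/def2-SVP, in the gas phase, counted from the complex of the two partners. The barrier comes to 7.2 kcal/mol, the reaction energy to -54.9 kcal/mol. The saddle point has C4-C8 at 2.31 Å (bond order 0.27) and N6-C1 at 2.51 Å (bond order 0.17). On the mean the two forming bonds have come 22% of their way at the saddle point; the 273 steps of its class computed alike show a median of 23%, eight of ten between 19% and 26%: this step lies inside that span. Cut in two at their median reaction energy, -56.0 kcal/mol, these steps part so: the more downhill half has its saddle points at a median of 22%, the other half at 25%: in this class the bonds have come less far at the saddle points of the more downhill steps; this step is of the less downhill half. Beside two other classes computed alike, from the most downhill on, each with its median reaction energy and the median of how far the bonds have come at its saddle points: this step's class, 273 steps: -56.0 kcal/mol, 23%; a 1,3-dipolar cycloaddition of an azide to an alkene, 434 steps: -21.0 kcal/mol, 35%; an azide-tetrazole ring closure, 382 steps: +0.9 kcal/mol, 36%. On a next step of this step's class allow for 4 points to either side of the class's median: eight of ten or more of its steps lie within that; less far the more downhill that next step is. At the more reliable ωB97M-V/def2-TZVP the median reaction energy for the azide-tetrazole ring closure would be about -5 kcal/mol in place of +0.9 kcal/mol, so over half of the steps counted for it are downhill, not uphill.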